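`O=c1o[cH:3][cH:6][cH:2][cH:5]1.C1CC1[CH:1]=[CH2:9]`

What does changing the group on C1 from cyclopropyl to 2-pyridyl do to the barrier and the transition state of this cycloaddition? In both members the reacting ring is `O=c1o[cH:3][cH:6][cH:2][cH:5]1`, where C5 stands next to the carbonyl carbon and C3 next to the ring oxygen. The alkene partner is `C1CC1[CH:1]=[CH2:9]` in the cyclopropyl member and `c1ccc([CH:1]=[CH2:9])nc1` in the 2-pyridyl member, with the varied group on C1 and a methylene end at C9. The reaction as drawn for the cyclopropyl member is `O=c1o[cH:3][cH:6][cH:2][cH:5]1.C1CC1[CH:1]=[CH2:9]>>O=C1O[C@@H:3]2[CH:6]=[CH:2][C@H:5]1[C@@H:1](C1CC1)[CH2:9]2`. Two bonds form, C5-C1 and C3-C9. C2-C6 rises to a double bond, C5-C2 and C6-C3 drop to single bonds, and C1-C9 drops to a single bond. That places the varied group on C1, an atom of a forming bond.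

The forecaster reasoned that conjugation of the 2-pyridyl ring with the alkene would stabilise the transition state. It reasoned that the ring nitrogen should improve the frontier-orbital match with the diene. The forecaster judged that the cyclopropyl group would offer weaker delocalisation. The forecaster concluded that the 2-pyridyl member would have the lower barrier and guessed the size of the gap. Energies are given in electronic energy at ωB97M-V/def2-TZVP//B3LYP-D3(BJ)/def2-SVP in the gas phase and a barrier is counted from the separated molecules, unless something else is named. On the direction of the effect, the blind forecast that the 2-pyridyl member would have the lower barrier holds: the barrier in electronic energy above the separated molecules at ωB97M-V/def2-TZVP//B3LYP-D3(BJ)/def2-SVP in the gas phase for the cyclopropyl member, 20.4 kcal/mol, is higher than that for the 2-pyridyl member, 16.8 kcal/mol. The blind forecast of 3.0 kcal/mol for the gap by which the 2-pyridyl member would lie below the other, both barriers taken in electronic energy above the separated molecules at ωB97M-V/def2-TZVP//B3LYP-D3(BJ)/def2-SVP in the gas phase, came out 0.6 kcal/mol too small, which counts as a hit. In the calculation, the barrier in electronic energy above the separated molecules at ωB97M-V/def2-TZVP//B3LYP-D3(BJ)/def2-SVP in the gas phase of the 2-pyridyl member lies 3.6 kcal/mol below that of the cyclopropyl member. For the same pair, the barrier in electronic energy above the separated molecules at B3LYP-D3(BJ)/def2-SVP in the gas phase for the 2-pyridyl member, 12.1 kcal/mol, is lower than that for the cyclopropyl member, 16.4 kcal/mol.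

Now the two transition states. The bond orders are of Wiberg's kind, in the IAO basis and the charges are IAO charges, at B3LYP-D3(BJ)/def2-SVP. The varied group stands on C1, and the bond to ask about next is C5-C1. C5-C1 at the transition state of the 2-pyridyl member, 2.48 Å, is longer than that bond at the transition state of the cyclopropyl member, 2.36 Å. Across the methylene end, C3-C9 at the transition state of the 2-pyridyl member, 1.99 Å, is shorter than that bond at the transition state of the cyclopropyl member, 2.08 Å. For the cyclopropyl member, C5-C1 at the transition state of the cyclopropyl member, 2.36 Å, is longer than C3-C9, 2.08 Å. For the 2-pyridyl member, at the transition state of the 2-pyridyl member, C5-C1 is less advanced than C3-C9. Along the path, the transition state is early in both members. On the ring atoms that take up the new bonds, the two members are about the same in the charge on C5 and the charge on C3, all at the transition state. Turning to the alkene carbons, the charge on C1 at the transition state of the cyclopropyl member, -0.10 e, is more positive than that at the transition state of the 2-pyridyl member, -0.13 e. The methylene end shows a charge of -0.29 e on C9 at the transition state of the cyclopropyl member, beside a charge of -0.27 e on C9 at the transition state of the 2-pyridyl member.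

The step ends in `O=C1O[C@@H]2C=C[C@H]1[C@@H](C1CC1)C2` for the cyclopropyl member and `O=C1O[C@H]2C=C[C@@H]1[C@H](c1ccccn1)C2` for the 2-pyridyl member, and the reaction energy in electronic energy between the separate, relaxed molecules of the two sides at ωB97M-V/def2-TZVP//B3LYP-D3(BJ)/def2-SVP in the gas phase for the cyclopropyl member, -30.7 kcal/mol, is lower than that for the 2-pyridyl member, -29.6 kcal/mol.

And the C5-C1 distance at the transition state: how does it go with the barrier in this pair? In this pair the lower barrier in electronic energy above the separated molecules at ωB97M-V/def2-TZVP//B3LYP-D3(BJ)/def2-SVP in the gas phase goes with the longer C5-C1 distance at the transition state.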